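Student: What has to happen to the bonds when this ring opens, and how high is the climb?

Tutor: Read the bonds off the drawn step, `CO[C:3]1=[N:7][C@@H:6](c2ccc(Br)cc2)[CH2:1]1>>CO[C:3](/[N:7]=[CH:6]/c1ccc(Br)cc1)=[CH2:1]`: C1-C6 breaks, C1-C3 rises to a double bond, N7-C6 rises to a double bond, and C3-N7 drops to a single bond. The step drawn here, read from left to right, is a four-electron ring opening of a 1-azetine.

The ring of the reactant has four atoms. C3 carries the methoxy group, C6 carries one hydrogen and a phenyl ring with bromine in the para position, and C1 is a methylene carbon. That leaves several open questions. How long is C1-C6 at the saddle point? How far have the four bonds come there? Does either end of the breaking bond take up charge?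

For the bookkeeping, the bond orders are of Wiberg's kind, in the IAO basis and the charges are IAO charges, at B3LYP-D3(BJ)/def2-SVP. The ring bond starts with a C1-C6 distance of 1.57 Å at the reactant end of the path, and the saddle point has a C1-C6 distance of 2.16 Å at the transition state. The breaking bond there shows a bond order of 0.53 for C1-C6, and C1-C6 has made 49% of its change in bond order. The other three bonds show a bond order of 1.25 for C1-C3, a bond order of 1.25 for N7-C6 and a bond order of 1.48 for C3-N7.

Now the two carbons of the breaking bond. C1 has a charge of -0.29 e on C1 at the reactant end of the path and a charge of -0.39 e on C1 at the transition state. C6 has a charge of 0.02 e on C6 at the reactant end of the path and a charge of 0.05 e on C6 at the transition state.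

Where on the way from reactant to product does this structure lie? The saddle point is central. And do the bonds change in one sweep or in separate parts? In the calculation, along the path the bonds change in one stage.

That brings us to the energies: the level is ωB97M-V/def2-TZVP//B3LYP-D3(BJ)/def2-SVP in the gas phase and the energies are given in free energy (harmonic, 1 atm), unless something else is named; a barrier is counted from the minimum at the reactant end of the path. For the climb, the calculation gives a barrier of 32.4 kcal/mol in free energy (harmonic, 1 atm) above the minimum at the reactant end of the path at ωB97M-V/def2-TZVP//B3LYP-D3(BJ)/def2-SVP in the gas phase. And where does the step end? The two ends of the path are separated by a 3.1 kcal/mol reaction energy in free energy (harmonic, 1 atm) between the minima at the two ends of the path at ωB97M-V/def2-TZVP//B3LYP-D3(BJ)/def2-SVP in the gas phase.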